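`O=[C:8]1[CH2:7][C@@H:9](c2cccc(F)c2)[CH2:6]1`

Take C7-C9 and C6-C8 in the reaction `O=[C:8]1[CH2:7][C@@H:9](c2cccc(F)c2)[CH2:6]1>>O=[C:8]=[CH2:7].Fc1cccc([CH:9]=[CH2:6])c1`: these two bonds have to break, and no atoms that start apart have to be joined. As drawn, from left to right, this step is a [2+2] cycloreversion of a cyclobutanone to a ketene and an alkene.

What is the reactant? `O=[C:8]1[CH2:7][CH:9](c2cccc(F)c2)[CH2:6]1` holds a four-membered carbon ring that runs C8, C7, C9, C6 and back to C8. C8 is the carbonyl carbon, and C7 and C6 are methylene groups. C9 bears one hydrogen and a phenyl ring with a fluorine meta to the point of attachment.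

Where in the ring do the two breaking bonds lie? C7-C9 and C6-C8 share no atom: they are opposite edges of the ring. C6-C8 has the carbonyl carbon at one end, and C7-C9 has the aryl-bearing carbon at one end.

What is new in the products? C7-C8 rises to a double bond in the ketene `[CH2:7]=[C:8]=O`, where C8 bears the oxygen and C7 two hydrogens. C9-C6 rises to a double bond in the alkene `[CH2:6]=[CH:9]c1cccc(F)c1`, where C9 bears the aryl ring and one hydrogen, and C6 two hydrogens.

Electronic energies in the gas phase, barriers from the reactant at its lowest located minimum; both levels on geometries from B3LYP-D3(BJ)/def2-SVP. This step's barrier reads 41.5 kcal/mol at B3LYP/def2-SVP and 40.6 kcal/mol at B3LYP-D3(BJ)/def2-SVP, a move by -0.9 kcal/mol. Its class, 44 steps computed alike, has a median of -0.8 kcal/mol for that change, with eight of ten from -1.3 kcal/mol to -0.3 kcal/mol: this step lies inside that span. Take the barrier at B3LYP/def2-SVP of a next step computed alike and add the median of its class; the barrier at B3LYP-D3(BJ)/def2-SVP should lie within 0.5 kcal/mol of that: in the class itself that held for eight of ten or more of the steps. This step's own two misses: 0.9 kcal/mol with nothing added, 0.1 kcal/mol with the median added (40.7 kcal/mol against 40.6 kcal/mol); the second is within the allowance. This step is itself among the 44 steps counted.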